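One bond has to be made in `COC(=O)c1ccc([C:8](=[CH2:1])[N-:6][N+:4]#[C:5]C)cc1>>COC(=O)c1ccc([C:8]2=[N:6][N:4]=[C:5](C)[CH2:1]2)cc1`: C5-C1 forms and closes the open chain into a ring, and no bond breaks outright. The starting material is a neutral molecule overall that carries two formal charges, minus on N6 and plus on N4, and its reacting part is a chain of five atoms running C1, C8, N6, N4, C5. At one end stands C1, a methylene end with two hydrogens, double-bonded to C8. C8 bears an aryl group, a benzene ring with a methyl ester at the position opposite, and its remaining bond goes to N6. N6 and N4 carry no groups of their own: each has just its two neighbours in the chain. N4 is triple-bonded to C5, the other end of the chain, and C5 carries a methyl group. In the same step C8-C1 drops to a single bond, N6-C8 rises to a double bond and C5-N4 drops to a double bond. The product is a neutral molecule with a new five-membered ring and no formal charges. C1 is now a ring methylene, singly bonded to both C5 and C8.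

This reaction's class has a card (a summary in numbers, counted over reactions of one class), which rests on 36 reactions of our own computing; each is, as drawn, a 1,5-electrocyclisation of an N-vinyl nitrile imine; they all start from an N-vinyl nitrile imine with methyl on the nitrile carbon and a group on the vinyl carbon that bears nitrogen. All energies here are electronic, at ωB97M-V/def2-TZVP//B3LYP-D3(BJ)/def2-SVP in the gas phase, and a barrier is measured from the minimum at the reactant end of the path. Eight of ten barriers of the card lie between 12.4 kcal/mol and 15.4 kcal/mol; the median is 14.4 kcal/mol. With each member left out in turn, the median of the others misses its barrier by 0.9 kcal/mol on the mean and comes within two kcal/mol for 86% of them. Made without this reaction, the estimate is 14.4 kcal/mol. 14.3 kcal/mol is the barrier from this reaction's own calculation. Among the card's barriers this one lies inside the span that holds eight of ten. The estimate is 0.1 kcal/mol too high; this miss is smaller than the card's mean error, 0.9 kcal/mol. At the saddle point, eight of ten of the card's reactions show C5-C1 at 2.40 Å to 2.48 Å; estimate 2.41 Å, calculation 2.42 Å.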